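Student: What do the substrate and the pyridone do to each other's hydrogens in this step?

Tutor: At the transition state, which of the two hydrogens in play stands nearer to its new oxygen? Let us read the drawn reaction before we answer that: `CCS[C@@:4](C)([NH2+:6][C@H](/C=C(\Cl)C[C@H](N)C(=O)O)C(=O)O)[O-:7].c1cc[nH:3][c:8](=[O:10])c1>>CCS[C@@:4](C)([NH:6][C@H](/C=C(\Cl)C[C@H](N)C(=O)O)C(=O)O)[OH:7].c1cc[n:3][c:8]([OH:10])c1`

Look at the left side. In the substrate, C4 carries four groups: a sulfur with an ethyl group on it, a methyl group, O7 and N6. O7 has a negative formal charge and N6 a positive one, and H6 is one of the two hydrogens on N6. The same nitrogen also bears a carbon with a carboxylic acid group and a chlorine-substituted alkene chain. In the pyridone ring, H3 sits on N3, and the neighbouring C8 bears O10 through a double bond. On the right side, O7 carries the former H3, O10 carries the former H6, N3 bears no hydrogen, and both formal charges are gone. Two bonds form, O7-H3 and H6-O10. Two bonds break, N6-H6 and N3-H3.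

In kind, the step is a proton relay through 2-pyridone that turns a zwitterionic tetrahedral adduct into the neutral one.

That leaves some questions open. How long are these four bonds at the saddle point, and how is each hydrogen divided between its two neighbours? What happens at C4 and in the ring?

Take the two drawn sides as reference. The reactants have N6-H6 measuring 1.04 Å at the reactant end of the path and N3-H3 measuring 1.06 Å at the reactant end of the path. The products have O7-H3 measuring 0.99 Å at the product end of the path and H6-O10 measuring 1.00 Å at the product end of the path. Turning to the saddle point, O7-H3 at the transition state, 1.21 Å, is shorter than H6-O10, 1.56 Å. Of the two bonds that break, N3-H3 at the transition state, 1.27 Å, is longer than N6-H6, 1.08 Å.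

Lengths say where the atoms stand; what about the bonding? Bond orders are Wiberg's, from GFN2-xTB. Around H3, the calculation has a bond order of 0.43 for O7-H3 at the transition state and a bond order of 0.44 for N3-H3. Around H6, the bonds come out with a bond order of 0.74 for N6-H6 and a bond order of 0.15 for H6-O10. The bonds at C4 carry numbers too, with a bond order of 1.18 for C4-O7 and a bond order of 0.80 for N6-C4. In the pyridone ring, the carbon-oxygen link has a bond order of 1.39 for O10-C8.

How high is the barrier for all this, and what is the energy of the whole step? For these energies, unless the sentence names something else, read every energy as electronic energy from OrbMol v2 in the gas phase and every barrier as measured from the minimum at the reactant end of the path; at that end the molecules lie together as one complex. A neural network potential, OrbMol v2, supplied both geometries and energies. The climb comes out as a 1.7 kcal/mol barrier. For the step as a whole, the calculation gives a -6.7 kcal/mol reaction energy between the minima at the two ends of the path, where the products lie together as one complex. Only one starting conformer was followed. The potential was trained to reproduce ωB97M-V/def2-TZVPD. A fit to DFT on like steps lowered the energy of the saddle point by three tenths of a kcal/mol.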